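`[Pd:3]([CH2:2][CH2:1]c1cn2cc(cc2cc1)C(N[C@@H]1C2CCN(C1)CC2)=O)(<-[P:5](C1CCCCC1)(C1CCCCC1)c1ccccc1-c1c(OC)cccc1OC)[Br:4]`

Next to the metal sit P5, Br4 and the alkyl carbon C2, with the chain running on to C1: `[Pd:3]([CH2:2][CH2:1]c1cn2cc(cc2cc1)C(N[C@@H]1C2CCN(C1)CC2)=O)(<-[P:5](C1CCCCC1)(C1CCCCC1)c1ccccc1-c1c(OC)cccc1OC)[Br:4]>>[PdH:3]<-1(<-[P:5](C2CCCCC2)(c2c(-c3c(cccc3OC)OC)cccc2)C2CCCCC2)([Br:4])<-[CH:1](=[CH2:2]1)c1cn2c(cc1)cc(c2)C(N[C@@H]1C2CCN(CC2)C1)=O` In the starting complex Pd3 holds a dimethoxybiphenylyl dicyclohexylphosphine and bromide. C1 bears a fused aromatic ring system with nitrogen at the ring junction, and an amide on that system leads to a bridged bicyclic amine. The step is the loss of a beta hydrogen from a palladium alkyl to the metal. In the drawing Pd3-H1 forms while C1-H1 breaks; C1 joins Pd3 as part of the bound alkene. The energies and structures are those of OrbMol v2, a neural network potential. At the start H1 and C1 are held by Pd3 in an agostic contact that is not drawn. This is a single step of the cycle, from a complex treated as already formed.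

A blind forecast, given the kind of step, the drawing and a short note on the start but no number, began from a complex already held together. The forecaster saw C1-H1 leaning into the open site on Pd3 and judged that H1 had only to slide onto the metal while C1 swung inward, with the costly opening of a site and rotation of the chain already paid, which made the barrier small. Bromide seemed a weak partner to stand opposite the emerging hydride, and the electron-rich phosphine was thought to give the metal enough electron density to hold the alkene. The large biaryl group was taken to crowd the site a little, which favoured release of strain as the alkyl flattened. The fused ring on C1 was credited with carrying developing positive charge and with helping the new double bond, yet an agostic contact plus a metal-carbon sigma bond was judged slightly better than hydride plus alkene, which left the step mildly uphill. An uphill step and an already short metal-hydrogen contact pointed to a late saddle point, with Pd3-H1 almost a formed hydride and C1-H1 well stretched.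

Geometry at the reacting atoms comes first. C1-H1 moves from 1.23 Å before the step to 1.63 Å at the transition state. For C1-H1 in the transition state the forecast stood at 1.55 Å, 0.08 Å too short. At the saddle point Pd3-H1 is 1.55 Å, after the step 1.53 Å. For Pd3-H1 at the transition state the forecast was 1.59 Å, 0.04 Å too long. The carbon framework and the remaining ligands follow. Pd3-C1 is 2.28 Å before the step and 2.25 Å at the saddle point, and at the transition state Pd3-C2 is 2.13 Å; it is 2.02 Å before the step and 2.32 Å after the step. At the transition state C2-C1 stands at 1.40 Å; it is 1.47 Å before the step and 1.36 Å after the step, and the angle C1-H1-Pd3 is 90° at the saddle and 68° after the step. At the saddle point Pd3-P5 is 2.32 Å; it is 2.38 Å before the step and 2.26 Å after the step, and Pd3-Br4 is 2.46 Å before the step, 2.51 Å in the transition state and 2.56 Å after the step. At the start C2 stands across Pd3 from P5, at the end the former H1 from Br4; forms with the ligands rearranged were not examined.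

The energies complete the account. OrbMol v2 imitates ωB97M-V/def2-TZVPD, and a small network trained at this level on like steps corrected the electronic energies. Zero-point energy is left out of the electronic energies, while a hydrogen moves in this step. Gas-phase electronic energy is meant, counted from the starting minimum. The step passes through a saddle point 1.3 kcal/mol above the start. A single starting conformer underlies the barrier. The guess for the barrier, 5.0 kcal/mol, turned out 3.7 kcal/mol too high. The second minimum sits 3.8 kcal/mol below the first. On the end minus the start the forecaster gave 3.0 kcal/mol, which is 6.8 kcal/mol too high. In one direction, forward or back, the barrier lies near the method's error.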